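In `C(Oc1ccc(cc1)Cc1nnn[nH]1)c1[c:4]c(OC[CH:8]=[CH2:2])c(C(=O)C)cc1>>C1[C@H:8]([c:4]2c(COc3ccc(cc3)Cc3nnn[nH]3)ccc(c2O1)C(C)=O)[CH2:2]`, the ring carbon C4 carries no substituent. It stands between the ring carbon bearing the allyl ether oxygen and the ring carbon bearing the methylene ether group, and an acetyl group sits on the ring next to the carbon with the allyl ether oxygen. C8 is the inner alkene carbon of the allyl group, joined to that oxygen through one methylene, and C2 is the terminal alkene carbon.

In kind, the step is a closure of a five-membered ring by an aryl radical at an allyl group.

Which bonds change? One bond forms, C8-C4, and C2-C8, double as drawn, falls to a single bond. The product carries its radical centre on C2.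

What would one expect from these structures? One would expect a very reactive radical and a strong new carbon-carbon bond. The forecaster reasoned that the short tether should let the alkene reach the radical orbital. The forecaster judged the bending of angles during ring closure to be the main contribution to the barrier. The forecaster inferred an early transition state, with the forming bond well above its final length.

How long are the two bonds at the saddle point? The reactant alkene shows C2-C8 at 1.32 Å at the path's reactant end. The transition state has C8-C4 of length 2.31 Å in the transition structure and C2-C8 at 1.35 Å at the saddle point. The guess of 2.30 Å for C8-C4 came out 0.01 Å too short. The closed ring has a C8-C4 distance of 1.52 Å at the product end and C2-C8 at 1.49 Å at the product end.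

How large is the barrier? For the energies, gas-phase electronic energy is meant, counted from the starting minimum. The source of the coordinates and energies is OrbMol v2, a neural network potential. The ring closure has a barrier of 3.0 kcal/mol. The blind guess of 5.5 kcal/mol for the barrier ended up 2.5 kcal/mol too high. The path began from a single initial conformer.

Where does the step finish? The computation returns a -33.0 kcal/mol reaction energy from the first minimum to the last. The potential imitates ωB97M-V with def2-TZVPD.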